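`O=[N+]([O-])/[CH:8]=[CH:7]/[CH:2]=[CH2:3].FC(F)[CH:6]=[O:1]`

The nitro group sits on C8, at one end of a chain of four carbons, and the other end, C3, is a methylene end. The aldehyde carbon C6 carries the difluoromethyl group and is doubly bonded to O1. The step as drawn is `O=[N+]([O-])/[CH:8]=[CH:7]/[CH:2]=[CH2:3].FC(F)[CH:6]=[O:1]>>O=[N+]([O-])[C@H:8]1[CH:7]=[CH:2][CH2:3][O:1][C@@H:6]1C(F)F`.

As drawn, from left to right, this step is a hetero-Diels-Alder reaction of a diene with a heterodienophile.

Two bonds form, C8-C6 and C3-O1. The product is a ring of six atoms, with the nitro group on C8 and the difluoromethyl group on the neighbouring ring atom C6. C6-O1, C8-C7 and C2-C3 drop to single bonds, and C7-C2 rises to a double bond. The transition state is exo, with the difluoromethyl group as the reference group.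

From the structures one would expect the nitro group on C8 to pull electron density through the conjugated chain. The forecaster reasoned that C3 would become the electrophilic end of the diene and that the aldehyde oxygen would be the donor end of its carbonyl group. The forecaster argued that the difluoromethyl group should weaken that oxygen as a donor and strengthen C6 as an acceptor. The forecaster concluded that the partners were poorly matched and that the climb would stand above that of an all-carbon cycloaddition of a strongly polarized pair. The forecaster expected the loss of a strong carbon-oxygen double bond to make the ring closure release less energy than an all-carbon one. It assumed that the nitro and fluorine substituents would add only slightly to the product's stabilization.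

For the numbers that follow, here the level is ωB97M-V/def2-TZVP//B3LYP-D3(BJ)/def2-SVP in the gas phase, energies are told in electronic energy and a barrier is measured from the separated molecules, save where something else is named. Counted in this way, the calculation finds a barrier of 21.7 kcal/mol in electronic energy above the separated molecules at ωB97M-V/def2-TZVP//B3LYP-D3(BJ)/def2-SVP in the gas phase. As to the climb, the blind forecast of 29.0 kcal/mol for the barrier in electronic energy above the separated molecules at ωB97M-V/def2-TZVP//B3LYP-D3(BJ)/def2-SVP in the gas phase lies 7.3 kcal/mol over the calculated value.

Another count yields a barrier of 22.7 kcal/mol in electronic energy above the complex of the two partners at ωB97M-V/def2-TZVP//B3LYP-D3(BJ)/def2-SVP in the gas phase. Turning to the two zeros themselves, counted from the complex of the two partners the barrier in electronic energy at B3LYP-D3(BJ)/def2-SVP in the gas phase is 3.8 kcal/mol higher than counted from the separated molecules. Keep basis-set superposition in mind: with a double-zeta basis, partners that sit close use each other's basis functions, so the complex and the saddle point both come out a few kcal/mol too low relative to the separated molecules.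

The level of theory is the next thing to vary. Keeping the structures of the saddle point and of the minima on both sides as B3LYP-D3(BJ)/def2-SVP gave them, the barrier in electronic energy above the separated molecules in the gas phase is 14.3 kcal/mol at B3LYP-D3(BJ)/def2-SVP, 15.6 kcal/mol at M06-2X/6-31G(d), 22.3 kcal/mol at ωB97X-D/6-311+G(d,p) and 21.7 kcal/mol at ωB97M-V/def2-TZVP. From B3LYP-D3(BJ)/def2-SVP to M06-2X/6-31G(d)//B3LYP-D3(BJ)/def2-SVP the barrier, counted from the separated molecules, rises by 1.3 kcal/mol; both barriers are in electronic energy in the gas phase. In the same comparison, from B3LYP-D3(BJ)/def2-SVP to ωB97X-D/6-311+G(d,p)//B3LYP-D3(BJ)/def2-SVP the barrier, counted from the separated molecules, rises by 8.0 kcal/mol; both barriers are in electronic energy in the gas phase.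

The step ends with a -29.7 kcal/mol reaction energy in electronic energy between the minima at the two ends of the path at ωB97M-V/def2-TZVP//B3LYP-D3(BJ)/def2-SVP in the gas phase. The geometry's own level has a -27.4 kcal/mol reaction energy in electronic energy between the minima at the two ends of the path at B3LYP-D3(BJ)/def2-SVP in the gas phase. The calculation also gives a -30.7 kcal/mol reaction energy in electronic energy between the separate, relaxed molecules of the two sides at ωB97M-V/def2-TZVP//B3LYP-D3(BJ)/def2-SVP in the gas phase. The blind forecast of -17.0 kcal/mol for the reaction energy in electronic energy between the separate, relaxed molecules of the two sides at ωB97M-V/def2-TZVP//B3LYP-D3(BJ)/def2-SVP in the gas phase lies 13.7 kcal/mol over the calculated value.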